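`C#[C:5][C:9](=C)[N:2]=[CH2:4]>>C=[C:9]=[N+:2]=[CH-:4].C#[CH:5]`

On the way to the transition state, is it the inner alkyne carbon, the one tied to the central vinyl carbon, whose charge turns negative more than that of any other reacting atom?

The starting material `C#[C:5][C:9](=C)[N:2]=[CH2:4]` is a small azadiene: a central carbon holds an ethynyl group, a terminal methylene group and the nitrogen of a methylene imine. It splits into the cumulated ylide `C=[C:9]=[N+:2]=[CH-:4]` and acetylene `C#[CH:5]`. C5-H4 forms, while C4-H4 and C9-C5 break.

For these two fragments, the product end of the path is one complex in which the product molecules lie side by side.

Reactant end of the path, transition state, product end: in that order, the named atoms' IAO charges, at B3LYP-D3(BJ)/def2-SVP, in e: C4 -0.10, -0.18, -0.23; H4 0.11, 0.16, 0.20; C5 -0.05, -0.18, -0.19; C9 0.09, 0.11, 0.10; N2 -0.24, -0.07, -0.01.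

C5 is the alkyne carbon that lets go of the central carbon and picks up the hydrogen; among the named atoms C5 has become more negative by 0.13 e on the way to the transition state, more than any other. N2 is the imine nitrogen, sitting between the central carbon and the methylene carbon that gives up its hydrogen, and the largest shift toward positive charge among the named atoms on the way to the transition state is N2's: 0.17 e. By the transition state the larger part of the shift in charge on the named atoms has taken place.

Again reactant end, transition state, product end of the path: the Wiberg orders (IAO basis, at B3LYP-D3(BJ)/def2-SVP) of the bonds that change: C5-H4 0.01, 0.82, 0.92; C4-H4 0.93, 0.12, 0.03; C9-C5 1.08, 0.30, 0.01; C9-N2 1.08, 1.51, 1.80.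

C5-H4 is the bond to hydrogen in the acetylene being made, C9-C5 the single bond that held the ethynyl group to the central carbon; at the transition state C5-H4, which forms, has gone through 90% of its change in bond order, the most among the bonds that form or break, and C9-C5, which breaks, through 72%, the least. The Wiberg orders of an atom's own changing bonds, summed at the reactant end of the path, then at the transition state, then at the product end: C5 (C5-H4 and C9-C5): 1.09, 1.12, 0.93, with a value at the transition state that is neither its lowest nor its highest by as much as 0.10.

For this loss of acetylene from the ethynyl-bearing carbon the calculation gives a barrier of 82.9 kcal/mol in electronic energy above the minimum at the reactant end of the path at ωB97M-V/def2-TZVP//B3LYP-D3(BJ)/def2-SVP in the gas phase.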